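`O=[c:3]1[o:4][c:5](-c2ccc(-c3ccoc3)cc2)[n:2][s:6]1`

On C5 of the reactant stands a benzene ring, and at the para position of that ring sits a furan ring, joined through one of its beta carbons. C3 carries a carbonyl oxygen outside the ring. N2, O4 and S6 carry no group beyond their ring neighbours. The whole step as drawn, with its labels, is `O=[c:3]1[o:4][c:5](-c2ccc(-c3ccoc3)cc2)[n:2][s:6]1>>O=[C:3]=[O:4].c1cc(-c2ccc([C:5]#[N+:2][S-:6])cc2)co1`.

What is the starting molecule? It is `O=[c:3]1[o:4][c:5](-c2ccc(-c3ccoc3)cc2)[n:2][s:6]1`, a five-membered ring made of C3, O4, C5, N2 and S6. Going round the ring, C3 is bonded to O4 and to S6, C5 is bonded to O4 and to N2, and N2 closes the circuit through its bond to S6. The carbonyl carbon C3 thus has an oxygen on one ring side and a sulfur on the other, while C5, which bears the aryl group, stands between O4 and N2.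

What comes out of it? One molecule gives two. The first is `O=[C:3]=[O:4]`, which holds C3, O4 and the carbonyl oxygen. The second is `[S-:6][N+:2]#[C:5]c1ccc(-c2ccoc2)cc1`, an open chain of C5, N2 and S6, with the aryl group and its furan ring on C5. This chain bears formal charges: plus on N2, minus on S6. As drawn, from left to right, this step is a loss of carbon dioxide from a 1,3,4-oxathiazol-2-one to a nitrile sulfide.

Which bonds break? Two of them: C5-O4 and S6-C3. Cutting both lifts C3 and O4 out of the ring as one unit, with the carbonyl oxygen attached. No bond forms between atoms that stand apart in the reactant.

Which bonds change their order? C3-O4 rises to a double bond, so C3 ends up with a double bond to each of its two oxygens. C5-N2 is a double bond in the drawn ring and a triple bond in the drawn product. The nitrogen-sulfur bond is drawn single on both sides, and S6 ends up bonded to N2 alone.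

What stays as it was? The benzene ring, the furan ring and the link between the aryl group and C5 are drawn alike on both sides of the arrow.

At B3LYP-D3(BJ)/def2-SVP in the gas phase: electronic energies, counted from the minimum at the reactant end of the path; a bond's progress is the share made of its change in Wiberg bond order between the path's two ends. 33.6 kcal/mol is the barrier, +8.5 kcal/mol the reaction energy. At the saddle point C5-O4 measures 2.05 Å (bond order 0.27) and S6-C3 measures 2.19 Å (bond order 0.53).

At the saddle point the two breaking bonds have come 62% of their way on the mean; its class, 44 steps computed alike, has a median of 62%, with eight of ten from 61% to 63%: this step lies at that median. These steps split at their median reaction energy, +8.6 kcal/mol: the less uphill half has its saddle points at a median of 62%, the other half at 62%: within a point of each other: in this class the two halves do not part; this step is of the less uphill half. Three classes computed alike, in the order of their median reaction energies, each with that median and with the median of how far the bonds have come at its saddle points: a 1,3-dipolar cycloaddition of a sulfine (a thiocarbonyl oxide) to an alkyne, 405 steps: -57.5 kcal/mol, 30%; a hetero-Diels-Alder reaction of a diene with a heterodienophile, 614 steps: -15.4 kcal/mol, 43%; this step's class, 44 steps: +8.6 kcal/mol, 62%. In 100 of every 100 steps of this step's class the bond that stands in C5-O4's place is further along at the saddle point than the one in S6-C3's, in 0 the other way round; in 0 the two are level or no call can be made; in this step C5-O4 is the further along. On a next step of this step's class allow for one point to either side of the class's median: eight of ten or more of its steps lie within that. B3LYP-D3(BJ)/def2-SVP puts this step's barrier too low: on the same geometries ωB97M-V/def2-TZVP gives 41.2 kcal/mol. ωB97M-V/def2-TZVP also gives this step a reaction energy of +17.3 kcal/mol, though it may overshoot there. At ωB97M-V/def2-TZVP the median reaction energy for this step's class would be about +18 kcal/mol in place of +8.6 kcal/mol. At ωB97M-V/def2-TZVP the median reaction energy for the 1,3-dipolar cycloaddition of a sulfine to an alkyne would be about -50 kcal/mol in place of -57.5 kcal/mol.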